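`COC(=O)[C:8]1=[C:10](C)[C:6](=[O:2])[C:4](=[O:3])[O:9]1`

Look for O9-C4 and C4-C6 in the reaction as drawn, `COC(=O)[C:8]1=[C:10](C)[C:6](=[O:2])[C:4](=[O:3])[O:9]1>>COC(=O)[C:8]([C:10](C)=[C:6]=[O:2])=[O:9].[C-:4]#[O+:3]`: these are the two bonds that have to be broken, and nothing has to be joined between atoms that start apart. What has to be made is extra bonding between atoms that are already neighbours. As drawn, from left to right, this step is a loss of carbon monoxide from a furan-2,3-dione to an alpha-oxoketene.

The starting material `COC(=O)[C:8]1=[C:10](C)[C:6](=[O:2])[C:4](=[O:3])[O:9]1` is a ring of five atoms: O9, C4, C6, C10 and C8, in that order round the ring. C4 carries O3 as a carbonyl group and is joined to the ring oxygen O9. C6 carries O2 as a ketone carbonyl group, and C4-C6 is the single bond joining the two carbonyl carbons. C8 and C10 share the ring's double bond. C10 bears a methyl group, while C8 bears the methyl ester group and is also bonded to O9. Neither of these two groups has a bond among those that change.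

O9-C4 and C4-C6 break, and C4 leaves with O3 as carbon monoxide, `[C-:4]#[O+:3]`. C4-O3 rises to a triple bond, drawn with a formal negative charge on C4 and a formal positive charge on O3. Every other ring atom stays in the open chain `COC(=O)[C:8](=[O:9])[C:10](C)=[C:6]=[O:2]`. In that chain O9-C8 rises to a double bond, C10-C8 drops to a single bond and C6-C10 rises to a double bond. C8 now bears O9 as a ketone oxygen and keeps the methyl ester group, and C6 carries double bonds to both C10 and O2, the ketene end of the chain.

On geometries from B3LYP-D3(BJ)/def2-SVP throughout: electronic energies in the gas phase, with barriers from the reactant at its lowest located minimum. At B3LYP-D3(BJ)/def2-SVP this step's barrier is 33.0 kcal/mol, at B3LYP-D3(BJ)/def2-TZVP 28.8 kcal/mol: a move by -4.2 kcal/mol. For that change the class's median is -3.4 kcal/mol over 219 steps computed alike; eight of ten lie between -4.3 kcal/mol and -2.9 kcal/mol; this step lies inside that span. For a next step of this class computed alike: add the class's median to the barrier at B3LYP-D3(BJ)/def2-SVP and allow for 0.9 kcal/mol: so near the sum came to the barrier at B3LYP-D3(BJ)/def2-TZVP in eight of ten or more of these steps. For this step too the sum came within the allowance: 29.6 kcal/mol, 0.8 kcal/mol from its barrier at B3LYP-D3(BJ)/def2-TZVP.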